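`FC(F)(F)/[CH:7]=[CH:1]/[CH:9]=[CH2:3].CNC(=O)[CH:8]=[CH2:4]`

Look at the two alkene partners and you find one change: the group on C8 is methylcarbamoyl in `C=CC(=O)NC` and formyl in `C=CC=O`. The other partner, `[CH2:3]=[CH:9]/[CH:1]=[CH:7]/C(F)(F)F`, is the same diene in both, with its trifluoromethyl group on C7. Write out the methylcarbamoyl member with its atoms labelled: `FC(F)(F)/[CH:7]=[CH:1]/[CH:9]=[CH2:3].CNC(=O)[CH:8]=[CH2:4]>>CNC(=O)[C@@H:8]1[C@@H:7](C(F)(F)F)[CH:1]=[CH:9][CH2:3][CH2:4]1`.

Where does the changed group sit? On a reacting atom. C7-C8 forms at C8 itself, and C3-C4 forms at C4, the neighbour of C8. C9-C1 rises to a double bond, and C3-C9, C1-C7 and C4-C8 each drop to a single bond. The product ring holds six atoms: C3, C9, C1, C7, C8 and C4.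

That leaves you with three open questions. What does swapping the group on C8 do to the barrier? What happens to C7-C8, the new bond at the changed atom? And what happens to C3-C4, the new bond next door?

Take the barrier. A word on the energies: what follows is electronic energy at ωB97M-V/def2-TZVP on geometries from B3LYP-D3(BJ)/def2-SVP in the gas phase wherever nothing else is named, with each barrier counted from the separated molecules. The members are compared by their exo transition states, and the endo ones are left out. Now compare the two members: going from the formyl member to the methylcarbamoyl member lowers the barrier in electronic energy above the separated molecules at ωB97M-V/def2-TZVP//B3LYP-D3(BJ)/def2-SVP in the gas phase by 1.8 kcal/mol, from 18.0 kcal/mol to 16.2 kcal/mol.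

Next you turn to the transition state of each member, and here you need one convention: by bond order is meant the Wiberg bond order in the IAO basis, by charge the IAO charge, at B3LYP-D3(BJ)/def2-SVP. Which bond do you ask about to begin with? The one on the changed atom, C7-C8. C7-C8 at the transition state of the formyl member, 2.53 Å, is longer than that bond at the transition state of the methylcarbamoyl member, 2.44 Å.

What about C3-C4, and the charges on the four carbons that form the new bonds? The two members are about the same in the C3-C4 distance, the charge on C3, the charge on C7, the charge on C4 and the charge on C8, all at the transition state.

Now stay inside one member at a time. How do the two new bonds compare in the formyl member? C7-C8 at the transition state of the formyl member, 2.53 Å, is longer than C3-C4, 2.05 Å, and at the transition state of the formyl member, C3-C4 is further along than C7-C8. And in the methylcarbamoyl member? C3-C4 at the transition state of the methylcarbamoyl member, 2.08 Å, is shorter than C7-C8, 2.44 Å.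

Where on the path do these saddle points stand? The transition state is early in both members.

Where does the step end? Both members close the same ring, with a double bond between C1 and C9 and the changed group still on C8. For the two sides of the step, the reaction energy in electronic energy between the separate, relaxed molecules of the two sides at ωB97M-V/def2-TZVP//B3LYP-D3(BJ)/def2-SVP in the gas phase for the methylcarbamoyl member, -49.2 kcal/mol, is lower than that for the formyl member, -46.7 kcal/mol.

You can also set a second pair of barriers beside the ones you have seen: the barrier in electronic energy above the separated molecules at B3LYP-D3(BJ)/def2-SVP in the gas phase for the formyl member, 10.1 kcal/mol, is higher than that for the methylcarbamoyl member, 7.7 kcal/mol.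

And the C7-C8 distance at the transition state, how does it go with the barrier in this pair?

In this pair the lower barrier in electronic energy above the separated molecules at ωB97M-V/def2-TZVP//B3LYP-D3(BJ)/def2-SVP in the gas phase goes with the shorter C7-C8 distance at the transition state.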